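`[CH:7]#[N+:1][CH2-:3].O=[N+]([O-])c1cccc([C:4]#[CH:8])c1`

Two bonds have to be made, C7-C4 and C3-C8, in this reaction as drawn: `[CH:7]#[N+:1][CH2-:3].O=[N+]([O-])c1cccc([C:4]#[CH:8])c1>>O=[N+]([O-])c1cccc([C:4]2=[CH:8][CH2:3][N:1]=[CH:7]2)c1`. As drawn, from left to right, this step is a 1,3-dipolar cycloaddition of a nitrile ylide to an alkyne.

What are the two molecules on the left? The nitrile ylide is a chain of three heavy atoms: C7 carries one hydrogen and a triple bond to N1, N1 carries the formal positive charge, and C3 is a methylene end with the formal negative charge. The alkyne is a terminal one: C8 carries one hydrogen, and C4 is attached to a benzene ring that has a nitro group in the meta position.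

What stands on the right? The product is one molecule, a five-membered ring of four carbons and one nitrogen, with the benzene ring attached at C4. The ring runs C4, C8, C3, N1, C7 and back to C4, and C3 is a methylene between C8 and N1.

Which bonds are new, and which are gone? C7-C4 is a new bond from the hydrogen-bearing end of the ylide to the alkyne carbon that bears the benzene ring. C3-C8 is a new bond from the methylene end to the alkyne carbon that bears hydrogen. No bond is gone as drawn: C4-C8 drops from a triple to a double bond, and C7 and N1 end up joined by a double bond in place of their triple bond.

The geometries come from B3LYP-D3(BJ)/def2-SVP and stay the same at both levels; all energies are electronic energies in the gas phase; by reaction energy is meant the difference between the separate, relaxed molecules of the two sides. This step's reaction energy is -92.6 kcal/mol at B3LYP-D3(BJ)/def2-SVP and -87.2 kcal/mol at B3LYP-D3(BJ)/def2-TZVP; that is a shift of +5.4 kcal/mol. Within the class, over 296 counted steps, the median shift is +5.6 kcal/mol and eight of ten fall between +5.1 kcal/mol and +6.4 kcal/mol; among those counted, this step lies inside that span. With a further step of this class in hand, its reaction energy at B3LYP-D3(BJ)/def2-SVP plus 5.6 kcal/mol stands for the one at B3LYP-D3(BJ)/def2-TZVP, usually to within 0.8 kcal/mol, as far as that span reaches from the median; it is the shift's spread that the margin measures: how near either level comes to the true value is another matter. On this step: -92.6 kcal/mol plus 5.6 kcal/mol gives -87.0 kcal/mol; at B3LYP-D3(BJ)/def2-TZVP the calculation gives -87.2 kcal/mol; the two values lie 0.2 kcal/mol apart, inside the margin.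

How often such an estimate holds was counted on some computed cases of the class; for further cases it may hold less often.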